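The chloro member: `Cl[C:3]([CH:9]=[C:8]=[O:4])=[O:10].Cl[C:7]#[CH:5]>>Cl[c:3]1[cH:9][c:8](=[O:4])[c:7](Cl)[cH:5][o:10]1`

The trimethylsilyl member: `Cl[C:3]([CH:9]=[C:8]=[O:4])=[O:10].C[Si](C)(C)[C:7]#[CH:5]>>C[Si](C)(C)[c:7]1[c:8](=[O:4])[cH:9][c:3](Cl)[o:10][cH:5]1`

The pair shown is made of two reactions of a single class: each time, from left to right as drawn, a [4+2] cycloaddition of an alpha-oxoketene with an alkyne to a 4H-pyran-4-one.

The single change: C7 of the alkyne carries a chlorine atom in the chloro member and a trimethylsilyl group, bound through silicon, in the trimethylsilyl member. The rest of the two drawings is identical, and what comes next counts for both. On the left-hand side stand two separate molecules. One is the alpha-oxoketene: C8 is doubly bound to O4 and to C9, and C9 is singly bound to C3, which carries a chlorine atom and a double bond to O10. The other is the alkyne, with C5, which bears a hydrogen, triply bound to C7. The right-hand side is one molecule built on a six-membered ring with one oxygen in it. Its ring atoms, in sequence, are O10, C3, C9, C8, C7 and C5, with O4 as a carbonyl oxygen on C8. Two bonds stand on the right-hand side that the left-hand side lacks: O10-C5 forms and C8-C7 forms. No bond is lost outright. O10-C3 drops to a single bond, C9-C8 drops to a single bond, C3-C9 rises to a double bond, and C5-C7 drops to a double bond. The changed group stands on C7 on both sides: directly on an atom whose bonds change. In the ring, C7 lies between C8 and C5.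

What is compared throughout is the electronic reaction energy in the gas phase; a difference of 1.0 kcal/mol or less is too close to call; above that, the lower reaction energy is the more negative or less positive one; right-hand side less left-hand side, taken between the separate, relaxed molecules of the two sides: that is either member's reaction energy; at neither level is a structure relaxed again: reactants and products stand as optimised at B3LYP-D3(BJ)/def2-SVP.

At B3LYP/def2-SVP, -48.2 kcal/mol is computed as the reaction energy of the chloro member, -40.5 kcal/mol as that of the trimethylsilyl member; the chloro member's reaction energy is the lower of the two, by 7.7 kcal/mol.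

The reaction energies at B3LYP-D3(BJ)/def2-SVP are -53.7 kcal/mol (the chloro member) and -48.2 kcal/mol (the trimethylsilyl member); the difference comes to 5.5 kcal/mol, and the lower value belongs to the chloro member.

The trimethylsilyl member's reaction energy less the chloro member's equals the energy of an exchange on paper, in which the trimethylsilyl member's reaction runs forwards and the chloro member's backwards.

On going from B3LYP/def2-SVP to B3LYP-D3(BJ)/def2-SVP the reaction energy of the chloro member shifts by -5.5 kcal/mol, the one of the trimethylsilyl member by -7.7 kcal/mol; the difference reads +7.7 kcal/mol at B3LYP/def2-SVP and +5.5 kcal/mol at B3LYP-D3(BJ)/def2-SVP and so changes by 2.2 kcal/mol.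

The count for this class covers 335 pairs built from 231 reactions: this change of level shifts a reaction energy by 6.0 kcal/mol and the difference within a pair by 0.3 kcal/mol, median sizes; in eight pairs out of ten the difference changes by at most 0.9 kcal/mol; a lower member can be named at B3LYP/def2-SVP in 229 pairs: at B3LYP-D3(BJ)/def2-SVP the same member is lower in 213, the other in none, and the call is too close in 16; this pair was itself counted for the class.

Given a further pair from this class, the difference at B3LYP-D3(BJ)/def2-SVP can be put equal to the one at B3LYP/def2-SVP, a rule that is off by 0.9 kcal/mol or less eight times out of ten; of the 229 ranked pairs the ranking survives in 213; for a single reaction energy the median shift is 6.0 kcal/mol: at least twice a difference's 0.3 kcal/mol; what is measured is the change of level, not the error of either level.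

This pair's own difference changes by 2.2 kcal/mol between the two settings, outside the rule's 0.9 kcal/mol; the chloro member stays the lower member, at B3LYP/def2-SVP and at B3LYP-D3(BJ)/def2-SVP.

How often such an estimate holds was counted on some computed cases of the class; for further cases it may hold less often.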